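Start with what you can read off the structures, the groups at the reacting atoms, and here they are as drawn: `CC(=O)OC[C:2](C(C)(C)C)=[O+:9][BH3-:8]>>CC(=O)OC[C@H:2](C(C)(C)C)[O:9][BH2:8]`. As drawn, from left to right, this step is a hydride shift from boron to carbon in the Lewis adduct of a borane and a carbonyl compound.

What is the molecule on the left? It is a ketone bound through its oxygen to a borane unit: O9 is double-bonded to C2 and single-bonded to B8, with a formal plus charge on O9 and a formal minus charge on B8. Which groups sit on C2? On one side you find a tert-butyl group, and on the other a methylene group that bears an acetate ester through the ester's oxygen. And on B8? Three hydrogens, of which H8 is the one that moves. What is the molecule on the right? It is a neutral molecule in which O9 links C2 to B8, like the oxygen of an alcohol with a boron in place of its hydrogen. Which bond is new? C2-H8 forms. Which are gone? The B8-H8 bond breaks, and C2-O9 drops to a single bond. What becomes of the formal charges? On the right you find neither of them. And C2? With H8 on it, C2 carries four different groups, and the product is drawn as one stereoisomer.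

Geometries, harmonic frequencies and energies are all computed at B3LYP-D3(BJ)/def2-SVP in the gas phase; the class is one in which one molecule becomes another; for both reaction energies the reactant side's energy is taken off the product side's: a difference between the reactant and the product, each at its lowest located minimum. A correction of +2.2 kcal/mol leads from this step's reaction energy of -36.0 kcal/mol in electronic energy to -33.8 kcal/mol with zero-point energy. The correction is a change in zero-point energy, the energy that every vibration keeps even at absolute zero: as many molecules leave as entered, and what changes is how stiff the vibrations are. Whatever the class, over 14,077 computed steps in which one molecule becomes another, the largest with 26 non-hydrogen atoms, the corrections centre on a median of 0.0 kcal/mol, with four in five between -0.9 kcal/mol and +1.8 kcal/mol; where no class is known, nothing is added to the electronic reaction energy; keep a margin of 1.8 kcal/mol. In this one class 253 steps are counted: median correction +2.6 kcal/mol, four fifths of them between +2.1 kcal/mol and +2.8 kcal/mol; this step's own correction lies inside that range. With the class known, add 2.6 kcal/mol to a further step's electronic reaction energy to get the one with zero-point energy, with a margin of 0.5 kcal/mol, that range's farthest reach from its median; the margins told here describe the correction's spread, not the reaction energy's accuracy. Here the rule by the count of molecules leaves -36.0 kcal/mol as it stands, and the calculation gives -33.8 kcal/mol: a gap of 2.2 kcal/mol, outside that rule's margin of 1.8 kcal/mol. Worked with the class's median, -36.0 kcal/mol plus 2.6 kcal/mol comes to -33.4 kcal/mol, 0.4 kcal/mol from the computed -33.8 kcal/mol, inside the class's margin of 0.5 kcal/mol; here the class's rule comes nearer.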